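Which bonds have to be made and broken in `CCOC(=O)[CH2:3][C:8](C)(C)[Se@:2](C)=[O:5]>>CCOC(=O)[CH:3]=[C:8](C)C.C[Se:2][OH:5]`? Read it off the labels. H3-O5 forms, H3-C3 breaks and C8-Se2 breaks, C3-C8 rises to a double bond, and Se2-O5 drops to a single bond. So H3 leaves C3 for O5, while Se2 stays bonded to O5 and parts from C8. C3 keeps its ester group, and C8 keeps its two methyl groups. As drawn, from left to right, this step is a selenoxide syn elimination.

You have one set of structures here. The saddle point and the minima on both sides were optimised at B3LYP-D3(BJ)/def2-SVP, and every other level is a single point on those geometries. At the saddle point the shape is s-cis: the carbonyl group on C3 has its oxygen on the same side of its bond to C3 as the forming double bond C3-C8. Now for the open questions. How high is the barrier? And how far does its number differ from level to level?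

The level is B3LYP-D3(BJ)/def2-SVP in the gas phase, the energies are given in electronic energy and a barrier is counted from the reactant at its lowest located minimum, unless something else is named. For this step, you start from a 13.8 kcal/mol barrier at B3LYP-D3(BJ)/def2-SVP in the gas phase, in electronic energy, above the reactant at its lowest located minimum. The single points open with an 11.8 kcal/mol barrier at B3LYP/def2-SVP//B3LYP-D3(BJ)/def2-SVP in the gas phase, in electronic energy, above the reactant at its lowest located minimum. Next in that family stands a 15.1 kcal/mol barrier at B3LYP-D3(BJ)/def2-TZVP//B3LYP-D3(BJ)/def2-SVP in the gas phase, in electronic energy, above the reactant at its lowest located minimum. A second functional brings a 17.5 kcal/mol barrier at ωB97X-D/def2-SVP//B3LYP-D3(BJ)/def2-SVP in the gas phase, in electronic energy, above the reactant at its lowest located minimum. Its partner with the other basis set has a 19.2 kcal/mol barrier at ωB97X-D/def2-TZVP//B3LYP-D3(BJ)/def2-SVP in the gas phase, in electronic energy, above the reactant at its lowest located minimum. A third functional closes the series with a 20.1 kcal/mol barrier at ωB97M-V/def2-TZVP//B3LYP-D3(BJ)/def2-SVP in the gas phase, in electronic energy, above the reactant at its lowest located minimum.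

What about the two ends of the step? The calculation places them at a -1.1 kcal/mol reaction energy at B3LYP-D3(BJ)/def2-SVP in the gas phase, in electronic energy, between the separate, relaxed molecules of the two sides. In the same order of levels, you then meet a -11.9 kcal/mol reaction energy at B3LYP/def2-SVP//B3LYP-D3(BJ)/def2-SVP in the gas phase, in electronic energy, between the separate, relaxed molecules of the two sides, and next a -2.6 kcal/mol reaction energy at B3LYP-D3(BJ)/def2-TZVP//B3LYP-D3(BJ)/def2-SVP in the gas phase, in electronic energy, between the separate, relaxed molecules of the two sides. The second functional contributes a -1.9 kcal/mol reaction energy at ωB97X-D/def2-SVP//B3LYP-D3(BJ)/def2-SVP in the gas phase, in electronic energy, between the separate, relaxed molecules of the two sides, and then a -1.8 kcal/mol reaction energy at ωB97X-D/def2-TZVP//B3LYP-D3(BJ)/def2-SVP in the gas phase, in electronic energy, between the separate, relaxed molecules of the two sides. The series ends with a -1.1 kcal/mol reaction energy at ωB97M-V/def2-TZVP//B3LYP-D3(BJ)/def2-SVP in the gas phase, in electronic energy, between the separate, relaxed molecules of the two sides.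

Now set the barriers against the level of the geometry. What does the dispersion term do? At B3LYP-D3(BJ)/def2-SVP, in electronic energy, the D3(BJ) dispersion term raises the barrier, counted from the reactant at its lowest located minimum, by 2.0 kcal/mol. And the basis set in that family? Going from B3LYP-D3(BJ)/def2-SVP to B3LYP-D3(BJ)/def2-TZVP//B3LYP-D3(BJ)/def2-SVP, in electronic energy in the gas phase, raises the barrier, counted from the reactant at its lowest located minimum, by 1.3 kcal/mol. Turn to the second functional: going from B3LYP-D3(BJ)/def2-SVP to ωB97X-D/def2-SVP//B3LYP-D3(BJ)/def2-SVP, in electronic energy in the gas phase, raises the barrier, counted from the reactant at its lowest located minimum, by 3.7 kcal/mol. Its other basis set comes next: going from B3LYP-D3(BJ)/def2-SVP to ωB97X-D/def2-TZVP//B3LYP-D3(BJ)/def2-SVP, in electronic energy in the gas phase, raises the barrier, counted from the reactant at its lowest located minimum, by 5.4 kcal/mol. One entry remains, for the third functional: going from B3LYP-D3(BJ)/def2-SVP to ωB97M-V/def2-TZVP//B3LYP-D3(BJ)/def2-SVP, in electronic energy in the gas phase, raises the barrier, counted from the reactant at its lowest located minimum, by 6.3 kcal/mol.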